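`C[C@H:6]1[N:7]=[CH:3]O[O:4]1`

C3-O4 to make and C6-O4 to break: that is the job in `C[C@H:6]1[N:7]=[CH:3]O[O:4]1>>C/[CH:6]=[N:7]/[CH:3]1O[O:4]1`. Steps of two public data sets, computed anew, with the same pattern of forming, breaking and order-changing bonds between the same elements make up its class. The reactant is a five-membered ring of C6, N7, C3, an unlabelled oxygen and O4, with the two oxygens bonded to each other. C6 is a stereocentre as drawn: it bears a methyl group and a hydrogen, and it has single bonds to O4 and N7. C3 bears one hydrogen, has a double bond to N7 and a single bond to the unlabelled oxygen. N7 carries no hydrogen, and no atom carries a formal charge. O4 is the atom that changes partner, from C6 to C3, and it stays bonded to the other oxygen. C3-O4 forms as a new bond. C6-O4 breaks, and the five-membered ring opens. C3-N7 drops to a single bond, and C6-N7 rises to a double bond. At the saddle point the reacting atoms C3, O4, C6 and N7 form a ring of four atoms. The product is an open-chain imine carrying a dioxirane. Its new three-membered ring is made of C3, O4 and the unlabelled oxygen, and C3 now bears a hydrogen and the imine nitrogen N7. C6 is now a flat imine carbon with its methyl group and one hydrogen, and the methyl group and C3 are drawn trans across the new double bond. Geometries from B3LYP-D3(BJ)/def2-SVP; on them electronic energies in the gas phase, barriers from the minimum at the reactant end of the path. This step's barrier reads 74.4 kcal/mol at M06-2X/def2-TZVP and 70.8 kcal/mol at ωB97M-V/def2-TZVP, a move by -3.6 kcal/mol. That move has a median of -3.7 kcal/mol in its class (72 steps computed alike) and runs from -4.5 kcal/mol to -2.5 kcal/mol in eight of ten: this step lies inside that span. A next step of this class computed alike: its barrier at M06-2X/def2-TZVP plus the class's median, give or take 1.2 kcal/mol, is what to expect at ωB97M-V/def2-TZVP: it held in eight of ten or more of these steps. This step's own sum, 70.7 kcal/mol, misses its barrier at ωB97M-V/def2-TZVP by 0.1 kcal/mol: within the allowance; without the median added the miss is 3.6 kcal/mol; this step is one of the 72 steps counted.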